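For `FC(F)(F)[C:6]#[N+:2][O-:8].C/[CH:9]=[N:4]/c1ccc(F)cc1>>C[C@H:9]1[O:8][N:2]=[C:6](C(F)(F)F)[N:4]1c1ccc(F)cc1` the bonds to make are C6-N4 and O8-C9. The step drawn here, read from left to right, is a 1,3-dipolar cycloaddition of a nitrile oxide to an imine.

Notes for later, one molecule at a time. The nitrile oxide is `FC(F)(F)[C:6]#[N+:2][O-:8]`: C6 carries the trifluoromethyl group and a triple bond to N2, N2 carries a single bond to O8, and the formal charges are drawn plus on N2 and minus on O8. That makes a three-atom chain with C6 and O8 as its ends. The imine is `C/[CH:9]=[N:4]/c1ccc(F)cc1`: C9 carries a methyl group and one hydrogen and is double-bonded to N4, and N4 carries a para-fluorophenyl ring. This molecule has no formal charges.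

The two ends of the chain attach to the two atoms of the imine double bond: C6 to N4, O8 to C9. Two bonds form and no bond breaks; the other changes are changes of bond order. C6-N2 is a triple bond on the left of the arrow and a double bond on the right. N4-C9 drops to a single bond. O8-N2 is drawn as a single bond on both sides.

New in `C[C@H:9]1[O:8][N:2]=[C:6](C(F)(F)F)[N:4]1c1ccc(F)cc1` is a ring of five atoms, drawn with no formal charges. N4 now bears C6, C9 and the para-fluorophenyl ring, and O8 is bonded to N2 and C9. C6 still bears the trifluoromethyl group, and C9, with its methyl group and hydrogen, is drawn as a stereocentre.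

Geometries from B3LYP-D3(BJ)/def2-SVP; on them electronic energies in the gas phase, barriers from the separated molecules. From B3LYP-D3(BJ)/def2-SVP to B3LYP-D3(BJ)/def2-TZVP this step's barrier goes from 2.2 kcal/mol to 6.3 kcal/mol: by +4.1 kcal/mol. The 57 steps of its class computed alike show +3.1 kcal/mol in the median for that change, eight of ten between +2.1 kcal/mol and +4.2 kcal/mol: this step lies inside that span. What to allow for on a next step of this class computed alike: 1.1 kcal/mol around the barrier at B3LYP-D3(BJ)/def2-SVP with the class's median added, as in eight of ten or more of these steps. On this step itself 2.2 kcal/mol with the median added gives 5.3 kcal/mol, 1.0 kcal/mol from the 6.3 kcal/mol at B3LYP-D3(BJ)/def2-TZVP: within that allowance; without the median added the miss is 4.1 kcal/mol; this step is one of the 57 steps counted.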